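Which bonds change in `CCc1cc[c:7]([O:8]/[C:6](C(F)(F)F)=[N:3]/C)cc1>>CCc1cc[c:7]([N:3](C)[C:6](C(F)(F)F)=[O:8])cc1`, and how does the barrier of this step come out between two kinds of calculation?

The bonds to be made and broken are these: C7-N3 forms and C7-O8 breaks. The step drawn here, read from left to right, is a Chapman rearrangement.

Let us go through the reactant slowly, beginning at the ring. It has one benzene ring of six carbons with two substituents, para to each other: an ethyl group on one ring carbon and the oxygen O8 on C7. C7 is a ring carbon and bears no hydrogen. O8 is a bridge with two single bonds, one to C7 and one to C6. C6 carries a double bond to N3, and its third partner is a trifluoromethyl group. N3 bears a methyl group and has no substituent other than that group and C6. The molecule is neutral, with no formal charge on any atom, and the product is made of the same atoms: the step is an isomerisation, with nothing added and nothing lost.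

Beside the two bonds named at the start, two others change their order. O8-C6 rises to a double bond, and C6-N3 drops to a single bond. The ethyl, methyl and trifluoromethyl groups stay on the atoms that carry them, and the other ring carbons take no part in any bond change.

The product is an amide: the benzene ring is now joined to nitrogen, N3 carries three carbon substituents, and O8 is a carbonyl oxygen on C6.

Counted from the reactant at its lowest located minimum: electronic energies, gas phase, geometries from B3LYP-D3(BJ)/def2-SVP throughout. -0.6 kcal/mol: by so much this step's barrier moves from B3LYP/def2-SVP, 44.8 kcal/mol, to B3LYP-D3(BJ)/def2-SVP, 44.2 kcal/mol. Eight of ten of the 102 steps of its class computed alike show a move between -1.2 kcal/mol and +0.2 kcal/mol, with a median of -0.3 kcal/mol: this step lies inside that span. Between B3LYP/def2-SVP and B3LYP-D3(BJ)/def2-SVP the class's median move is small, -0.3 kcal/mol: on a next step of this class computed alike it is the allowance that counts: 0.9 kcal/mol around the barrier at B3LYP/def2-SVP with the median added, as in eight of ten or more of these steps. For this step the sum is 44.5 kcal/mol and the barrier at B3LYP-D3(BJ)/def2-SVP 44.2 kcal/mol: 0.3 kcal/mol apart, within the allowance.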